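`COC(=O)C[S@:4](=[O:6])[S:3][CH3:8]`

Let us look at what sits around the reacting atoms. S4 carries O6 as a sulfinyl oxygen, and it also carries a methylene group that leads to a methyl ester. S3 is the neighbour of S4 and bears the methyl carbon C8, and H8 is one of the hydrogens on C8. On the board the step reads `COC(=O)C[S@:4](=[O:6])[S:3][CH3:8]>>COC(=O)C[S:4][OH:6].[S:3]=[CH2:8]`. As drawn, from left to right, this step is a syn elimination of a thiosulfinate over five centres, giving a thiocarbonyl compound and a sulfenic acid.

We can list what has to change. H8-O6 forms, while H8-C8 and S3-S4 break. C8-S3 rises to a double bond and S4-O6 drops to a single bond. The reacting atoms H8, C8, S3, S4 and O6 form a ring of five atoms at the transition state. Before we talk about how far any bond has come, one convention: charges are IAO charges and bond orders are Wiberg bond orders in the IAO basis, at B3LYP-D3(BJ)/def2-SVP.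

What would we look for from the structures alone? The forecaster reasoned that S3-S4 was long and weak and that O6 was a good internal base. It thought these two features should ease the climb. The forecaster argued that a nonlinear proton transfer and hydrogens of low acidity on C8 should still make the climb costly. The forecaster expected H8 to sit roughly midway between C8 and O6. It expected S3-S4 to be much stretched at the saddle point. The forecaster reasoned that a soft sulfur-sulfur bond would lose much of its bond order over such a stretch, while a forming H8-O6 bond would be only partly made. It concluded that S3-S4 would be further along than H8-O6.

Now we go to the saddle point itself. The optimised structure has lengths of 1.21 Å for H8-O6 and 1.39 Å for H8-C8 and 2.61 Å for S3-S4 at the transition state. For scale we set beside these H8-C8 at 1.11 Å and S3-S4 at 2.25 Å at the reactant end of the path, and H8-O6 at 0.98 Å at the product end of the path. The blind forecast of 1.35 Å for H8-O6 at the transition state turned out 0.14 Å too long. As for the sulfur-sulfur distance, the forecast of 2.65 Å for S3-S4 turned out 0.04 Å too long, which counts as a hit.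

How far has each bond come? H8-O6 stands at 55% of its change in bond order, and S3-S4 stands at 51% of its change in bond order. The blind forecast that S3-S4 would be further along than H8-O6 at the transition state does not hold: at the transition state, H8-O6 and S3-S4 are about equally far along. On the two bonds to the moving hydrogen, along the path H8-C8 and H8-O6 change together. What about the two bonds that change their order? Here we read a C8-S3 bond order of 1.41 at the transition state and an S4-O6 bond order of 1.11. The path runs in one stage, and this is a central transition state.

What carries the motion across the saddle point? The structure has a single imaginary frequency of 1282i cm-1. In that mode, H8-O6 makes up 48% of the stretching of the three forming and breaking bonds in the imaginary mode, H8-C8 makes up 52% of the stretching of the three forming and breaking bonds in the imaginary mode and S3-S4 makes up 0% of the stretching of the three forming and breaking bonds in the imaginary mode.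

Now we come to the energy. What follows is enthalpy at ωB97M-V/def2-TZVP on geometries from B3LYP-D3(BJ)/def2-SVP in the gas phase, with each barrier counted from the minimum at the reactant end of the path, wherever nothing else is named. The calculation arrives at a 22.3 kcal/mol barrier at ωB97M-V/def2-TZVP//B3LYP-D3(BJ)/def2-SVP in the gas phase, in enthalpy, above the minimum at the reactant end of the path. The blind forecast of 27.0 kcal/mol for the barrier in enthalpy above the minimum at the reactant end of the path at ωB97M-V/def2-TZVP//B3LYP-D3(BJ)/def2-SVP in the gas phase turned out 4.7 kcal/mol too high. As for where the step ends, we have a reaction energy of 15.6 kcal/mol at ωB97M-V/def2-TZVP//B3LYP-D3(BJ)/def2-SVP in the gas phase, in enthalpy, between the minima at the two ends of the path.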